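Barrier notes, for later. In `[BH3-:9][NH3+:8]`, B9 carries H9 and N8 carries H8; B9 and N8 are bonded to each other, with a formal minus on boron and a formal plus on nitrogen. In `C[C:3](C)=[N:1]c1ccccc1F`, C3 carries two methyl groups and a double bond to N1, and N1 carries a phenyl ring with fluorine on the ring carbon next to the point of attachment. The step as drawn: `[BH3-:9][NH3+:8].C[C:3](C)=[N:1]c1ccccc1F>>[BH2:9][NH2:8].C[CH:3](C)[NH:1]c1ccccc1F`. The step drawn here, read from left to right, is a transfer of two hydrogens from an amine borane to an imine. H8-N1 and H9-C3 form, H8-N8 and B9-H9 break, and C3-N1 drops to a single bond.

How high is the saddle point of this step? And what happens to that height from one kind of energy to the next? For the record, energies are given in electronic energy at ωB97M-V/def2-TZVP//B3LYP-D3(BJ)/def2-SVP in the gas phase, unless something else is named, and a barrier is counted from the separated molecules. The starting number is a barrier of 13.3 kcal/mol in electronic energy above the separated molecules at ωB97M-V/def2-TZVP//B3LYP-D3(BJ)/def2-SVP in the gas phase.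

Zero-point energy is the vibrational energy that a molecule keeps even in its lowest vibrational state. With that term included, the calculation has a barrier of 12.2 kcal/mol in electronic energy with zero-point energy above the separated molecules at ωB97M-V/def2-TZVP//B3LYP-D3(BJ)/def2-SVP in the gas phase. Going from electronic energy to electronic energy with zero-point energy at B3LYP-D3(BJ)/def2-SVP in the gas phase lowers the barrier, counted from the separated molecules, by 1.1 kcal/mol.

Enthalpy is the next term. Going from electronic energy to enthalpy at B3LYP-D3(BJ)/def2-SVP in the gas phase lowers the barrier, counted from the separated molecules, by 2.2 kcal/mol. The saddle point then stands at a barrier of 11.1 kcal/mol in enthalpy above the separated molecules at ωB97M-V/def2-TZVP//B3LYP-D3(BJ)/def2-SVP in the gas phase.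

Free energy comes next, with every mode treated as harmonic. Here the step shows a barrier of 24.0 kcal/mol in free energy (harmonic, 1 atm) above the separated molecules at ωB97M-V/def2-TZVP//B3LYP-D3(BJ)/def2-SVP in the gas phase. Going from electronic energy to free energy (harmonic, 1 atm) at B3LYP-D3(BJ)/def2-SVP in the gas phase raises the barrier, counted from the separated molecules, by 10.7 kcal/mol.

The low modes get their own treatment in the following variant, which gives a barrier of 24.5 kcal/mol in free energy (low modes after Grimme, 1 atm) above the separated molecules at ωB97M-V/def2-TZVP//B3LYP-D3(BJ)/def2-SVP in the gas phase. Going from electronic energy to free energy (low modes after Grimme, 1 atm) at B3LYP-D3(BJ)/def2-SVP in the gas phase raises the barrier, counted from the separated molecules, by 11.2 kcal/mol.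

The standard state is the remaining choice. With the harmonic treatment, the molar standard state gives a barrier of 22.2 kcal/mol in free energy (harmonic, 1 M) above the separated molecules at ωB97M-V/def2-TZVP//B3LYP-D3(BJ)/def2-SVP in the gas phase. Going from electronic energy to free energy (harmonic, 1 M) at B3LYP-D3(BJ)/def2-SVP in the gas phase raises the barrier, counted from the separated molecules, by 8.9 kcal/mol. With the Grimme treatment, the same standard state gives a barrier of 22.6 kcal/mol in free energy (low modes after Grimme, 1 M) above the separated molecules at ωB97M-V/def2-TZVP//B3LYP-D3(BJ)/def2-SVP in the gas phase. Going from electronic energy to free energy (low modes after Grimme, 1 M) at B3LYP-D3(BJ)/def2-SVP in the gas phase raises the barrier, counted from the separated molecules, by 9.3 kcal/mol.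

Where does the step lead? The path has a -22.0 kcal/mol reaction energy in electronic energy between the minima at the two ends of the path at B3LYP-D3(BJ)/def2-SVP in the gas phase. It also has a -22.5 kcal/mol reaction energy in electronic energy between the minima at the two ends of the path at ωB97M-V/def2-TZVP//B3LYP-D3(BJ)/def2-SVP in the gas phase.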